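`O=[C:8]=[CH2:2].N#C[C:6](=O)[NH2:5]`

Let us open with the bonds: in step 1 C2-C6 and C8-N5 form and C6-N5 breaks. Which molecules bring these atoms? One is the ketene `C=C=O`, with labels `O=[C:8]=[CH2:2]`. C2 is its methylene end, and C8 is the central carbon, which also holds the oxygen. The other is `N#CC(N)=O`, with labels `N#C[C:6](=[O:9])[NH2:5]`. It is an amide whose carbonyl carbon C6 bears a cyano group on one side and the amino nitrogen N5 on the other.

Now set the two sides next to each other. In the reactants N5 is bonded to C6. In the product N5 is bonded to C8, and C6 is bonded to C2. What does that leave behind? One molecule, `N#CC(=O)CC(N)=O`, with labels `N#C[C:6](=[O:9])[CH2:2][C:8](=O)[NH2:5]`. Read along its backbone with me: cyano group, ketone carbon C6, methylene C2, amide carbon C8, amino nitrogen N5. The two carbons of the ketene stand between C6 and N5, where the reactant had a direct bond. C2-C8, drawn double in the ketene, drops to a single bond.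

Which atoms do the work at the saddle point? C2, C6, N5 and C8, and they form a ring of four atoms. How far apart are they there? The optimised structure has C2-C6 at 2.08 Å and C8-N5 at 1.63 Å and C6-N5 at 1.58 Å at the saddle point of step 1. To say how much bond there is at such a distance you need a convention: the charges are IAO charges and the bond orders are of Wiberg's kind, in the IAO basis, at B3LYP-D3(BJ)/def2-SVP on the data set's geometries. For the two forming bonds this analysis assigns a bond order of 0.41 for C2-C6 at the saddle point of step 1 and a bond order of 0.70 for C8-N5. Beside them stand a bond order of 0.75 for C6-N5 and a bond order of 1.25 for C2-C8.

Now you want to know how high this saddle point lies, and an energy needs its terms spelled out.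

A barrier counts from the side before its step, each molecule optimised on its own; all energies are electronic energies, without zero-point or thermal corrections, at B3LYP-D3/TZVP in the gas phase. The energies are the RGD1 data set's own, at B3LYP-D3/TZVP; the set tied each saddle point to its reaction by a trained classifier and reports no path followed from any of them at a DFT level; bond orders and charges are ours, at B3LYP-D3(BJ)/def2-SVP on its geometries. The data set lists step 2 in the opposite direction: there the side told here as the reactant is listed as the product, and the barrier told here is counted from the data set's own energies of the saddle point and of that side.

The calculation finds a barrier of 36.9 kcal/mol for step 1. Between the two sides it has a reaction energy of -23.1 kcal/mol for step 1.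

You are about to carry the labels on into the next step, and you need to know what they are worth.

Our convention, and no finding, settles which of several like atoms carries a label into the next step; apart from that an atom keeps its label through the whole chain.

Now the next set of bonds: in step 2 C8-O9 forms and C2-C8 breaks. Where do these atoms sit in `N#C[C:6](=[O:9])[CH2:2][C:8]([NH2:5])=O`? C8 is the amide carbon, bonded to the methylene C2. O9 is the oxygen of the ketone at C6. In the reactant the carbamoyl group hangs on C2; in the product it hangs on O9. What molecule does that give? It gives `C=C(C#N)OC(N)=O`, with labels `N#C[C:6]([O:9][C:8](=O)[NH2:5])=[CH2:2]`. Read it off: C6 carries the cyano group, the oxygen O9 and the methylene C2. O9, the ketone oxygen of the reactant, bridges C6 and C8 in the product. The frame changes as well. C6-O9 drops to a single bond, and C2-C6 rises to a double bond.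

The saddle point is again a small ring: C2, C6, O9 and C8 form a ring of four atoms. How far is C8 from its two partners there? The computed geometry shows C2-C8 at 2.23 Å and C8-O9 at 1.98 Å at the saddle point of step 2. In bond orders that means a bond order of 0.30 for C2-C8 and a bond order of 0.32 for C8-O9. The two bonds of the frame come with a bond order of 1.41 for C6-O9 and a bond order of 1.36 for C2-C6. And how high is the climb? The answer is a barrier of 62.4 kcal/mol for step 2. Between reactant and product you find a reaction energy of 5.6 kcal/mol for step 2. For the way back there is a reverse barrier of 56.8 kcal/mol for step 2.

What has changed between the two ends of this road?

From the first structure to the last, by the labels: C2-C6, C8-N5 and C8-O9 are there at the end and were not at the start; C6-N5 and C2-C8 were there at the start and are not at the end.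

You have reached the last structure, and it is time to lay the energies on one scale.

This chain is our joining of separate entries of the data set: one entry's product is the next entry's reactant, and its energies in the two entries agree within 0.05 kcal/mol. Whether a molecule would take this road is not something that the numbers say.

One group of numbers is about the molecule in the middle, `N#CC(=O)CC(N)=O`, and the two saddle points on either side of it. On the two directions from it: the way on from the product of step 1, 62.4 kcal/mol to get over step 2's saddle point, is higher than the way back, 60.0 kcal/mol to get over step 1's. Where does that put the saddle point on the common scale? The product of step 1 lies 23.1 kcal/mol below the starting molecules; step 2's barrier is 62.4 kcal/mol; so its saddle point lies 39.3 kcal/mol above the starting molecules.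

The other group is about the profile as a whole: its top, its final level and one verdict on the steps. No point of this chain lies higher than the saddle point of step 2, 39.3 kcal/mol above the starting molecules. As for the last structure, the end of this chain lies 17.5 kcal/mol below the starting molecules. And which step does the profile single out? Judged by electronic energy, step 2 is the slowest step of this chain: its barrier, 62.4 kcal/mol, is the largest, and it is also the largest rise to any later saddle point.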